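`CC(=O)c1ccc([C:8](=[O:1])[SiH3:3])cc1`

Two carbonyl groups stand opposite each other on a benzene ring. One is an acetyl group, with a methyl on its carbonyl carbon. The other holds the reacting atoms: its carbon, C8, is bonded to a ring carbon, to O1 by a double bond, and to Si3, a silicon that also bears three hydrogens. The step as drawn is `CC(=O)c1ccc([C:8](=[O:1])[SiH3:3])cc1>>CC(=O)c1ccc([C:8][O:1][SiH3:3])cc1`. As drawn, from left to right, this step is a 1,2-shift of silicon from carbon to oxygen in an acylsilane.

The molecule on the left is `CC(=O)c1ccc([C:8](=[O:1])[SiH3:3])cc1`, an acylsilane with the acetyl group para to the reacting carbonyl. The molecule on the right is `CC(=O)c1ccc([C:8][O:1][SiH3:3])cc1`, a carbene with the same atoms and a silyl ether oxygen on the carbene carbon. Neither side carries a formal charge. On the product side, Si3-O1 is a new bond, and Si3 passes from C8 to O1. Si3-C8 breaks. C8-O1 drops to a single bond. C8, with three neighbours on the left, has two on the right: the ring carbon and O1. O1, a terminal oxygen on the left, is bonded on the right to both C8 and Si3, and so forms a bridge between carbon and silicon.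

Reaction energies are differences between the reactant and the product, each at its lowest located minimum; electronic energies in the gas phase are used throughout; one set of geometries, optimised at B3LYP-D3(BJ)/def2-SVP, serves both levels. At B3LYP-D3(BJ)/def2-SVP this step's reaction energy is 33.1 kcal/mol; at B3LYP-D3(BJ)/def2-TZVP it is 29.3 kcal/mol: the reaction energy shifts by -3.8 kcal/mol. Over 105 counted steps of this class, the median shift is -3.7 kcal/mol, with eight of ten between -4.2 kcal/mol and -3.3 kcal/mol; this step is among those counted and lies inside that span. As to a further step of the class, the estimate of the reaction energy at B3LYP-D3(BJ)/def2-TZVP is the value at B3LYP-D3(BJ)/def2-SVP less 3.7 kcal/mol, give or take 0.5 kcal/mol, that span's farthest reach from its median; what the margin covers is the shift's spread among the counted steps, not the error of either level. For this step the rule yields 33.1 kcal/mol less 3.7 kcal/mol, that is 29.4 kcal/mol; the value computed at B3LYP-D3(BJ)/def2-TZVP is 29.3 kcal/mol, 0.1 kcal/mol away, inside the margin.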